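Both molecules keep every bond through the step, and each ends in a form drawn like the one it began in. The first is `[C@H]1(C[C@H:1](N(S(=O)(=O)c2ccc(-c3oc(C)cc3)c(F)c2)C1)[C:2]([N:3]1[CH2:6]C[C@H]([CH2:4]1)N)=[O:5])O`, case A, and the second is `[C:7]([c:10]1[n:13](C)nc(-c2ccc(cc2)Cl)c1)(=[O:9])[N:12]1[CH2:11]COC[CH2:8]1`, case B. In each the step is a rotation about the carbon-nitrogen bond in a tertiary amide. Both drawings put a carbonyl carbon on a ring nitrogen whose other neighbours are a pair of ring methylene carbons. Behind the energies and coordinates stands OrbMol v2, which is a neural network potential. In case A the carbonyl unit is C2 and O5, attached to N3 of a pyrrolidine ring that carries an amino group. In case B it is C7 and O9, attached to N12 of a morpholine ring.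

The drawings part at the remaining neighbour of the carbonyl carbon. In case A this is C1, a saturated carbon of a second pyrrolidine ring, which bears a hydroxyl group and has a sulfonyl group on its nitrogen. In case B it is C10, an aromatic carbon of a pyrazole ring, bonded to N13, which bears a methyl group. The ring carbons on the nitrogen also differ in case A: C4 is bonded to the carbon bearing the amino group, whereas C6 is bonded to a plain methylene.

Take case A first. In the form it leaves C6 of case A stands on the side of O5, and in the form it reaches C4 does. The torsion angle O5-C2-N3-C6 of case A moves from about 5° through 54° in the transition state to about 170°. The torsion O5-C2-N3-C4 of case A goes from about 175° in the form it leaves to -63° in the transition state and to about 0° in the form it reaches. At the transition state C6 and C4 of case A straddle the carbonyl plane and lean toward O5. At the transition state C2-N3 of case A comes to 1.43 Å; it is 1.35 Å in the form it leaves and 1.34 Å in the form it reaches. The total of the bond angles around N3 of case A goes from 360° in the form it leaves to about 330° at the saddle point and to 359° in the form it reaches. C2-O5 of case A reads 1.20 Å in the transition state, against 1.22 Å in the form it leaves and 1.22 Å in the form it reaches. C2-C1 of case A is 1.53 Å in the form it leaves, 1.51 Å at the transition state and 1.53 Å in the form it reaches. The zero is the first minimum, with gas-phase electronic energy. The path crosses a saddle point 17.2 kcal/mol above the start for case A. Each barrier comes from one starting conformer only. The end minus the start of case A comes to 0.1 kcal/mol, and the two count as level.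

Case B runs through the same sequence of points. In the form it leaves C11 of case B stands on the side of O9, and in the form it reaches C8 does. C11 and C8 of case B are alike in the drawing, so any gap between the ends comes from the shape of the rest. The dihedral angle O9-C7-N12-C11 of case B is about 5° in the form it leaves, 61° in the transition structure and about 160° in the form it reaches. The torsion angle O9-C7-N12-C8 of case B moves from about -160° through -61° in the transition state to about 0°. At the transition state both groups on N12 of case B lean toward O9, one on each face of the carbonyl plane. At the saddle point C7-N12 of case B comes to 1.44 Å; it is 1.36 Å in the form it leaves and 1.36 Å in the form it reaches. At the saddle point the sum of the three bond angles at N12 of case B comes to about 330°; it is 357° in the form it leaves and 358° in the form it reaches. C7-O9 of case B reads 1.21 Å in the transition state, against 1.22 Å in the form it leaves and 1.22 Å in the form it reaches. A turn about C10-C7 of case B comes with the motion. The departure from flat about C10-C7 of case B reads about 0° in the transition structure, against about 35° in the form it leaves and about 40° in the form it reaches. The path here crosses an 11.5 kcal/mol barrier for case B. The end of case B lies at 0.2 kcal/mol against the start, which counts as level.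

How far apart do the two summits lie? From case B to case A the barrier goes up by 5.7 kcal/mol. That figure sets a pyrrolidine amide with a saturated carbon on C2 against a morpholine amide with a pyrazole carbon on C7. The molecules differ in more than the groups next to the axis. The hydroxyl group, the sulfonyl group, the fluorophenyl ring and the methylfuran belong to case A alone, and the chlorophenyl ring belongs to case B alone. Each molecule has a single computed saddle point here, and more may exist. The torsions, distances and energies above all stand on that single path in each molecule. The potential imitates ωB97M-V with def2-TZVPD.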